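Which atoms make up the ring in which the bonds change? The drawn reaction names them: `C1CC1[N+:6](=[CH2:9])[O-:3].C[C:2](C)=[CH:4]C(F)(F)F>>C[C:2]1(C)[CH2:9][N:6](C2CC2)[O:3][C@H:4]1C(F)(F)F`. At the saddle point C9, N6, O3, C4 and C2 form a ring of five atoms, and the shape is endo. As drawn, from left to right, this step is a 1,3-dipolar cycloaddition of a nitrone to an alkene. Two bonds form, C9-C2 and O3-C4. C9-N6 drops to a single bond. C2-C4 drops to a single bond. The trifluoromethyl group stands on C4, and two methyl groups stand on C2.

What has a sceptic to ask next? How high is the barrier of this step, and how far does that number differ from level to level? The saddle point and the minima on both sides were optimised at B3LYP-D3(BJ)/def2-SVP, and each other level is a single point on those geometries. What follows is electronic energy at B3LYP-D3(BJ)/def2-SVP in the gas phase, with each barrier counted from the separated molecules, wherever nothing else is named. The geometry's own level gives a 12.5 kcal/mol barrier at B3LYP-D3(BJ)/def2-SVP in the gas phase, in electronic energy, above the separated molecules.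

Is one number enough to go on? A single point on the same geometries brings a 22.0 kcal/mol barrier at B3LYP/6-31G(d)//B3LYP-D3(BJ)/def2-SVP in the gas phase, in electronic energy, above the separated molecules. The next single point brings a 17.3 kcal/mol barrier at M06-2X/6-311+G(d,p)//B3LYP-D3(BJ)/def2-SVP in the gas phase, in electronic energy, above the separated molecules. Two single points remain, with one functional on two basis sets. One of them comes to a 14.5 kcal/mol barrier at ωB97X-D/def2-SVP//B3LYP-D3(BJ)/def2-SVP in the gas phase, in electronic energy, above the separated molecules. The other comes to a 20.5 kcal/mol barrier at ωB97X-D/def2-TZVP//B3LYP-D3(BJ)/def2-SVP in the gas phase, in electronic energy, above the separated molecules.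

What lies between the two sides of the step, the two molecules on the left and the product on the right? The geometry's own level gives a -29.5 kcal/mol reaction energy at B3LYP-D3(BJ)/def2-SVP in the gas phase, in electronic energy, between the separate, relaxed molecules of the two sides. Taken in the same order, the single points start with a -22.9 kcal/mol reaction energy at B3LYP/6-31G(d)//B3LYP-D3(BJ)/def2-SVP in the gas phase, in electronic energy, between the separate, relaxed molecules of the two sides. Next stands a -33.9 kcal/mol reaction energy at M06-2X/6-311+G(d,p)//B3LYP-D3(BJ)/def2-SVP in the gas phase, in electronic energy, between the separate, relaxed molecules of the two sides. The pair with the two basis sets brings a -36.5 kcal/mol reaction energy at ωB97X-D/def2-SVP//B3LYP-D3(BJ)/def2-SVP in the gas phase, in electronic energy, between the separate, relaxed molecules of the two sides. Its partner brings a -29.1 kcal/mol reaction energy at ωB97X-D/def2-TZVP//B3LYP-D3(BJ)/def2-SVP in the gas phase, in electronic energy, between the separate, relaxed molecules of the two sides.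

How far, then, does each barrier lie from the figure at the geometry's own level? In the order used above, going from B3LYP-D3(BJ)/def2-SVP to B3LYP/6-31G(d)//B3LYP-D3(BJ)/def2-SVP, in electronic energy in the gas phase, raises the barrier, counted from the separated molecules, by 9.5 kcal/mol. Next, going from B3LYP-D3(BJ)/def2-SVP to M06-2X/6-311+G(d,p)//B3LYP-D3(BJ)/def2-SVP, in electronic energy in the gas phase, raises the barrier, counted from the separated molecules, by 4.8 kcal/mol. For the third single point, going from B3LYP-D3(BJ)/def2-SVP to ωB97X-D/def2-SVP//B3LYP-D3(BJ)/def2-SVP, in electronic energy in the gas phase, raises the barrier, counted from the separated molecules, by 2.0 kcal/mol. And for the fourth, going from B3LYP-D3(BJ)/def2-SVP to ωB97X-D/def2-TZVP//B3LYP-D3(BJ)/def2-SVP, in electronic energy in the gas phase, raises the barrier, counted from the separated molecules, by 8.0 kcal/mol.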